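Student: When this ketene meets this alkyne, which carbon ends up bonded to which, and how high is the barrier each way?

Tutor: Start with what both ways have in common. The partners are `O=[C:4]=[C:5](F)F` and `COC(C)(C)[C:1]#[CH:2]`. In the ketene, C4 is the carbonyl carbon and C5 carries the two fluorines. In the alkyne, C1 bears the carbon with the methoxy group and two methyl groups, and C2 carries a hydrogen. Whichever way the partners meet, each ketene carbon takes one alkyne carbon, C5-C4 drops to a single bond and C1-C2 drops to a double bond. Each product holds a four-membered ring.

The fork lies in the pairing. On the unsubstituted carbon to carbonyl carbon path, `O=[C:4]=[C:5](F)F.COC(C)(C)[C:1]#[CH:2]>>COC(C)(C)[C:1]1=[CH:2][C:4](=O)[C:5]1(F)F`, C4-C2 forms and C5-C1 forms. On the substituted carbon to carbonyl carbon path, `O=[C:4]=[C:5](F)F.COC(C)(C)[C:1]#[CH:2]>>COC(C)(C)[C:1]1=[CH:2][C:5](F)(F)[C:4]1=O`, C4-C1 forms and C5-C2 forms. Read the two products side by side: in each, C4 keeps its oxygen and C5 keeps its two fluorines, and the difference is which ring neighbour each of them has. So two questions stand open. How far has each new bond come at each transition state? And which path has the lower barrier?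

For the progress of the bonds, the bond orders are of Wiberg's kind, in the IAO basis, at B3LYP-D3(BJ)/def2-SVP. Begin with the transition state of the unsubstituted carbon to carbonyl carbon path. There, C4-C2 stands at 33% of its change in bond order at the transition state of the unsubstituted carbon to carbonyl carbon path, and C5-C1 stands at 7% of its change in bond order. For the pair, the two forming bonds have made 20% of their change in bond order on average.

Now turn to the other pairing. C4-C1 stands at 32% of its change in bond order at the transition state of the substituted carbon to carbonyl carbon path, and C5-C2 stands at 9% of its change in bond order. For the pair, the two forming bonds have made 21% of their change in bond order on average.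

With both transition states in view, we can come to the energies: unless the sentence names something else, read every energy as electronic energy at ωB97M-V/def2-TZVP on geometries from B3LYP-D3(BJ)/def2-SVP in the gas phase and every barrier as measured from the separated molecules. Both paths start from one pair of molecules, and going from the substituted carbon to carbonyl carbon path to the unsubstituted carbon to carbonyl carbon path lowers the barrier in electronic energy above the separated molecules at ωB97M-V/def2-TZVP//B3LYP-D3(BJ)/def2-SVP in the gas phase by 1.5 kcal/mol, from 7.0 kcal/mol to 5.5 kcal/mol. The unsubstituted carbon to carbonyl carbon path is favoured over the substituted carbon to carbonyl carbon path, of the paths computed.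

What about the two products themselves? In the calculation, the reaction energy in electronic energy between the separate, relaxed molecules of the two sides at ωB97M-V/def2-TZVP//B3LYP-D3(BJ)/def2-SVP in the gas phase on the substituted carbon to carbonyl carbon path, -74.8 kcal/mol, and that on the unsubstituted carbon to carbonyl carbon path, -75.2 kcal/mol, are about the same.

Then how do the two transition states compare, one question at a time? For their place along the path, the transition state is early in both paths. For the overall progress of the bond pair, the mean share of their change in bond order that the two forming bonds have made at the transition state of the substituted carbon to carbonyl carbon path, 21%, and that at the transition state of the unsubstituted carbon to carbonyl carbon path, 20%, are about the same.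

Which of the two new bonds has come further on each path? In the calculation, at the transition state of the unsubstituted carbon to carbonyl carbon path, C5-C1 is less advanced than C4-C2, and at the transition state of the substituted carbon to carbonyl carbon path, C4-C1 is further along than C5-C2. The two paths can also be set side by side by synchronicity: the synchronicity at the transition state of the unsubstituted carbon to carbonyl carbon path, 0.35, is smaller than that at the transition state of the substituted carbon to carbonyl carbon path, 0.43.

There is also a second pair of barriers to set beside the first: the barrier in electronic energy above the separated molecules at B3LYP-D3(BJ)/def2-SVP in the gas phase on the unsubstituted carbon to carbonyl carbon path, 0.0 kcal/mol, is lower than that on the substituted carbon to carbonyl carbon path, 2.2 kcal/mol.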